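A: The forecaster saw the drawn reaction, `[H]/N=[C:2](/[O:9][CH3:7])[NH:8]N>>N[NH:8][CH3:7].N=[C:2]=[O:9]`, the list of bonds that change, and the level and medium. It saw no number of the calculation.

B: Then read the drawing for me.

A: The reactant is `[H]/N=[C:2](\[NH:8]N)[O:9][CH3:7]`. C2 bears an imino nitrogen, the methoxy oxygen O9 and the hydrazine nitrogen N8. The methyl carbon C7 sits on O9. The products are `CNN` and `N=C=O`.

B: So which bonds must change?

A: C7-N8 forms. C7-O9 breaks, and N8-C2 breaks. The reacting atoms C2, O9, C7 and N8 make a ring of four atoms at the transition state.

B: What did the forecaster make of that ring?

A: The forecaster pictured the methyl group between the oxygen and the nitrogen, with two long partial bonds at an angle that is not linear. It reasoned that the help a backside attack enjoys would therefore be largely absent. The forecaster argued that N8 would have to give up its conjugation with C2 and that O9 would have to release the methyl group before its double bond to C2 was complete. It thought that the amino group on N8 and the imino nitrogen on C2 would each help a little. The forecaster concluded that the step should be costly.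

B: And the geometry?

A: The forecaster expected the methyl carbon to sit roughly between its two partners, with a long partial bond to N8. It expected N8-C2 to be stretched from its conjugated single-bond value but not broken. The forecaster judged bond making and bond breaking to be balanced, so it expected a central transition state.

B: Now the saddle point itself. What are the distances?

A: The calculation gives C7-N8 at 2.17 Å and C7-O9 at 2.11 Å and N8-C2 at 1.51 Å at the transition state.

B: How are bond orders meant here?

A: A note on that: the bond orders are of Wiberg's kind, in the IAO basis and the charges are IAO charges, at B3LYP-D3(BJ)/def2-SVP on the data set's geometries. The calculation gives a bond order of 0.39 for C7-N8 at the transition state and a bond order of 0.40 for C7-O9. For the third bond it gives a bond order of 0.85 for N8-C2.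

B: How far has each bond come?

A: On the methyl transfer: C7-N8 has made 38% of its change in bond order, and C7-O9 has made 58% of its change in bond order. On the bond to the central carbon: N8-C2 has made 22% of its change in bond order. On average the three forming and breaking bonds stand at 39% of their change in bond order.

B: Now the energies. What is the convention?

A: In this talk, unless something else is named, an energy here is an electronic energy at B3LYP-D3/TZVP in the gas phase, and a barrier is counted from the reactant as the data set optimised it on its own. The RGD1 data set reports no path followed from this saddle point at a DFT level; it assigned the saddle point to this reaction with a trained classifier; the energies, at B3LYP-D3/TZVP, are the set's own, and the bond orders and charges are ours, at B3LYP-D3(BJ)/def2-SVP on the set's geometries.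

B: How high is the climb?

A: The calculation gives a barrier in electronic energy at B3LYP-D3/TZVP in the gas phase (above the reactant as the data set optimised it on its own) that comes to 69.7 kcal/mol.

B: And the balance between the two sides?

A: The calculation gives a reaction energy in electronic energy at B3LYP-D3/TZVP in the gas phase (between the molecules of the two sides, each as the data set optimised it on its own) that comes to 0.4 kcal/mol. For the way back it gives a reverse barrier in electronic energy at B3LYP-D3/TZVP in the gas phase (above the separate products, each as the data set optimised it on its own) that comes to 69.2 kcal/mol.

B: Then the verdicts, item by item. The barrier?

A: On the barrier: the blind forecast of 46.0 kcal/mol for the barrier in electronic energy at B3LYP-D3/TZVP in the gas phase (above the reactant as the data set optimised it on its own) came out 23.7 kcal/mol too low.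

B: The forming bond?

A: On the new bond to nitrogen: the blind forecast of 2.02 Å for C7-N8 at the transition state came out 0.15 Å too short, which counts as a hit.

B: The bond to the central carbon?

A: On that length: the forecast of 1.65 Å for N8-C2 came out 0.14 Å too long, which counts as a hit.

B: And the position of the saddle point?

A: On the position: the blind forecast that the transition state would be central does not hold: the saddle point is early.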